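`CN(C)[C:3]([O:2][C@@H:4](C#N)[CH:6]=[CH2:5])=[CH2:7]`

Let us start with the bonds. C7-C5 forms, and O2-C4 breaks. Those are the two events that carry the step; around them, as the structures are drawn, C3-O2 rises to a double bond, C4-C6 rises to a double bond, C7-C3 drops to a single bond, and C6-C5 drops to a single bond.

We write the reactant as `CN(C)[C:3]([O:2][C@@H:4](C#N)[CH:6]=[CH2:5])=[CH2:7]`. O2 links C3, which bears the dimethylamino group and the methylene C7, to C4, which bears the cyano group and the vinyl unit C6, C5. The product is `CN(C)[C:3](=[O:2])[CH2:7][CH2:5]/[CH:6]=[CH:4]\C#N`, an open chain in which C3 and O2 have become the carbonyl of an amide. At the saddle point the reacting atoms form a ring of six atoms, and the calculation finds it as a boat. The saddle point and the minima on both sides are optimised at B3LYP-D3(BJ)/def2-SVP in the gas phase; each other level is a single point on those structures.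

What do we want to know? How high is the barrier of this step, and by how much does the number differ when we change the level? Before any energy we fix our convention: unless something else is named, an energy here is an electronic energy at B3LYP-D3(BJ)/def2-SVP in the gas phase, and a barrier is counted from the reactant at its lowest located minimum.

We take the shifts before the barriers, one level after another. We begin with the partner of the geometry's own level: going from B3LYP-D3(BJ)/def2-SVP to B3LYP/def2-SVP//B3LYP-D3(BJ)/def2-SVP, in electronic energy in the gas phase, raises the barrier, counted from the reactant at its lowest located minimum, by 3.3 kcal/mol. Next on the board, going from B3LYP-D3(BJ)/def2-SVP to PBE0-D3(BJ)/def2-TZVP//B3LYP-D3(BJ)/def2-SVP, in electronic energy in the gas phase, raises the barrier, counted from the reactant at its lowest located minimum, by 2.7 kcal/mol. Then, going from B3LYP-D3(BJ)/def2-SVP to M06-2X/def2-TZVP//B3LYP-D3(BJ)/def2-SVP, in electronic energy in the gas phase, raises the barrier, counted from the reactant at its lowest located minimum, by 8.3 kcal/mol. Two levels remain that share a name in part. For one of them, going from B3LYP-D3(BJ)/def2-SVP to ωB97X-D/6-311+G(d,p)//B3LYP-D3(BJ)/def2-SVP, in electronic energy in the gas phase, raises the barrier, counted from the reactant at its lowest located minimum, by 5.8 kcal/mol. For its companion, going from B3LYP-D3(BJ)/def2-SVP to ωB97X-D/def2-TZVP//B3LYP-D3(BJ)/def2-SVP, in electronic energy in the gas phase, raises the barrier, counted from the reactant at its lowest located minimum, by 6.7 kcal/mol.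

Now we write the barriers themselves next to the saddle point: keeping the structures of the saddle point and of the minima on both sides as B3LYP-D3(BJ)/def2-SVP gave them, the barrier in electronic energy above the reactant at its lowest located minimum in the gas phase is 17.4 kcal/mol at B3LYP-D3(BJ)/def2-SVP, 20.7 kcal/mol at B3LYP/def2-SVP, 25.7 kcal/mol at M06-2X/def2-TZVP, 20.1 kcal/mol at PBE0-D3(BJ)/def2-TZVP, 23.1 kcal/mol at ωB97X-D/6-311+G(d,p) and 24.1 kcal/mol at ωB97X-D/def2-TZVP.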